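Start with the drawing, and with the groups that sit on the carbons that react: `C[C:8](C)=[C:4]=O.c1coc([C:7]#[CH:5])c1>>C[C:8]1(C)[C:4](=O)[C:7](c2ccco2)=[CH:5]1`. The step drawn here, read from left to right, is a [2+2] cycloaddition of a ketene with an alkyne to a cyclobutenone. In the ketene `C[C:8](C)=[C:4]=O`, C8 carries two methyl groups and no hydrogen. C8 is double-bonded to C4, and C4 has one further partner, an oxygen, also joined by a double bond. The alkyne `[CH:5]#[C:7]c1ccco1` is terminal: C5 carries one hydrogen, and C7 carries a furan ring, attached through the ring carbon next to the ring oxygen. C7 and C5 are the two ends of the triple bond. Two bonds form: in C8-C5, the methyl-bearing carbon joins the hydrogen-bearing alkyne end, and in C4-C7, the carbon that bears the oxygen joins the furan-bearing alkyne end. C8-C4 drops to a single bond. C7-C5, a triple bond in the alkyne, is a double bond in the product `C[C:8]1(C)[CH:5]=[C:7](c2ccco2)[C:4]1=O`. That product has a four-membered ring, with its carbonyl at C4 between C8 and C7.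

A solvent model enters by single points alone, on the geometries optimised in the gas phase; a barrier is counted from the separated molecules; the barriers told here are electronic energies, all at B3LYP-D3(BJ)/def2-SVP. This step's barrier is 23.0 kcal/mol in the gas phase and 21.4 kcal/mol in a conductor-like polarizable continuum model of acetonitrile, a shift of -1.6 kcal/mol with the change of medium. Among the steps counted for the class, 80 in all, the shift of the barrier has -1.7 kcal/mol as its median and -3.2 kcal/mol to -0.4 kcal/mol as the span of eight in ten; this step, itself counted, lies within that span. Should a further step of the class come up, to get the barrier in the conductor-like model of acetonitrile, take 1.7 kcal/mol off the one in the gas phase; the margin that goes with the estimate is 1.5 kcal/mol (so far does the span reach from its median); the margin tells how well the one medium's barrier can stand in for the other's, nothing on the continuum model's accuracy; more than half of the median shift is margin here (1.5 kcal/mol of 1.7 kcal/mol): the direction carries to a further step, the size much less so. For the step at hand, 23.0 kcal/mol less 1.7 kcal/mol gives 21.3 kcal/mol; computed in the conductor-like model of acetonitrile, the barrier is 21.4 kcal/mol, and that leaves 0.1 kcal/mol, inside the margin; with nothing taken off the gap would be 1.6 kcal/mol.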